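`C[C:9](=[CH2:5])[CH:1]=[O:6].C1[CH:3]=[CH:7]1`

The bonds to be made are C5-C3 and O6-C7, and those to be reduced to single bonds are C5-C9, C1-O6 and C3-C7: `C[C:9](=[CH2:5])[CH:1]=[O:6].C1[CH:3]=[CH:7]1>>C[C:9]1=[CH:1][O:6][C@@H:7]2C[C@@H:3]2[CH2:5]1`. The step drawn here, read from left to right, is a hetero-Diels-Alder reaction of a heterodiene with an alkene. On the left stands an unsaturated aldehyde, `[CH2:5]=[C:9](C)[CH:1]=[O:6]`, whose heterodiene is the chain C5, C9, C1, O6, with a methylene end at C5, a methyl group on C9 and one hydrogen on the aldehyde carbon C1. Its partner is cyclopropene, `[CH:7]1=[CH:3]C1`, a three-membered ring in which C3 and C7 each carry one hydrogen and a methylene group is bonded to both. On the right stands one bicyclic molecule, `C[C:9]1=[CH:1][O:6][C@@H:7]2C[C@@H:3]2[CH2:5]1`. The new bonds link the methylene end C5 to C3 and the oxygen O6 to C7, closing a six-membered ring of C9, C1, O6, C7, C3 and C5. C9-C1 rises to a double bond within that ring. The three-membered ring is fused to it at C3 and C7, which are stereocentres as drawn. Both levels are run on one set of geometries, from B3LYP-D3(BJ)/def2-SVP; a reaction energy is the difference between the separate, relaxed molecules of the two sides; the comparison is of electronic energies in the gas phase. This step's reaction energy reads -54.9 kcal/mol at B3LYP-D3(BJ)/def2-SVP and -47.9 kcal/mol at B3LYP-D3(BJ)/def2-TZVP: the reaction energy shifts by +7.0 kcal/mol. For this class (174 counted steps), the shift has its median at +7.1 kcal/mol; +6.6 kcal/mol to +7.9 kcal/mol holds eight of ten; this step is among those counted and lies inside that span. Given a further step of the class, the reaction energy at B3LYP-D3(BJ)/def2-TZVP is estimated as the one at B3LYP-D3(BJ)/def2-SVP plus 7.1 kcal/mol; 0.8 kcal/mol is the margin (how far that span reaches from its median); such a margin covers the move from one level to the other and says nothing of the error left at the second. This step by the rule: -54.9 kcal/mol plus 7.1 kcal/mol comes to -47.8 kcal/mol; at B3LYP-D3(BJ)/def2-TZVP the calculation gives -47.9 kcal/mol, 0.1 kcal/mol away, inside the margin.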